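Notes to self, cycloaddition of `CS[c:5]1[cH:3][cH:2][cH:9]o1` with `N#C/[CH:8]=[CH:1]/C#N`. The ring in which everything happens at the saddle point has six atoms: C5, C3, C2 and C9 from the furan, C1 and C8 from the dinitrile. With labels the reaction is `CS[c:5]1o[cH:9][cH:2][cH:3]1.N#C/[CH:8]=[CH:1]/C#N>>CS[C@@:5]12O[C@@H:9]([CH:2]=[CH:3]1)[C@@H:1](C#N)[C@@H:8]2C#N`.

Reading the drawn structures. C5 carries the methylthio group and is bonded to the ring oxygen; C9 is the other carbon next to that oxygen and carries a hydrogen. C8 and C1 each carry a cyano group and a hydrogen. Two bonds form, C5-C8 and C9-C1. C5-C3 drops to a single bond, and C2-C9 drops to a single bond as well. C3-C2 rises to a double bond. C8-C1 drops to a single bond. The oxygen stays attached to C5 and C9 throughout, so in the product `CS[C@]12C=C[C@H](O1)[C@@H](C#N)[C@@H]2C#N` it bridges these two carbons.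

The saddle point and the minima on both sides were optimised at B3LYP-D3(BJ)/def2-SVP in the gas phase; the other levels are single points on those structures.

Questions to keep in view. How high is the barrier at the geometry's own level? What does each of the other two levels give for it, and which way does each shift go? What is the reaction energy in each case?

Convention before any energy: what follows is electronic energy at B3LYP-D3(BJ)/def2-SVP in the gas phase wherever nothing else is named, with each barrier counted from the separated molecules.

At the geometry's own level the climb is a barrier in electronic energy above the separated molecules at B3LYP-D3(BJ)/def2-SVP in the gas phase that comes to 10.5 kcal/mol. The product side comes with a -8.0 kcal/mol reaction energy in electronic energy between the separate, relaxed molecules of the two sides at B3LYP-D3(BJ)/def2-SVP in the gas phase.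

Next level by name. Here I get a barrier in electronic energy above the separated molecules at M06-2X/6-311+G(d,p)//B3LYP-D3(BJ)/def2-SVP in the gas phase that comes to 12.4 kcal/mol. For the shift, going from B3LYP-D3(BJ)/def2-SVP to M06-2X/6-311+G(d,p)//B3LYP-D3(BJ)/def2-SVP, in electronic energy in the gas phase, raises the barrier, counted from the separated molecules, by 1.8 kcal/mol. Alongside it stands a -13.7 kcal/mol reaction energy in electronic energy between the separate, relaxed molecules of the two sides at M06-2X/6-311+G(d,p)//B3LYP-D3(BJ)/def2-SVP in the gas phase.

Third level. The single points yield a barrier in electronic energy above the separated molecules at ωB97X-D/def2-SVP//B3LYP-D3(BJ)/def2-SVP in the gas phase that comes to 13.4 kcal/mol. The step as a whole has a -14.3 kcal/mol reaction energy in electronic energy between the separate, relaxed molecules of the two sides at ωB97X-D/def2-SVP//B3LYP-D3(BJ)/def2-SVP in the gas phase. As for the shift, going from B3LYP-D3(BJ)/def2-SVP to ωB97X-D/def2-SVP//B3LYP-D3(BJ)/def2-SVP, in electronic energy in the gas phase, raises the barrier, counted from the separated molecules, by 2.9 kcal/mol.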